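Five atoms make up the ring in which the bonds change, and the drawing gives them their labels: `Clc1ccc(/[CH:3]=[S+:8]/[O-:5])cc1.C[C:2]#[C:4]C=O>>C[C:2]1=[C:4](C=O)[O:5][S:8][C@@H:3]1c1ccc(Cl)cc1`. As drawn, from left to right, this step is a 1,3-dipolar cycloaddition of a sulfine (a thiocarbonyl oxide) to an alkyne. On the left, C3 carries a hydrogen and the para-chlorophenyl ring and is double-bonded to S8, and S8 is joined to O5; S8 carries the plus charge and O5 the minus charge. In the alkyne, C2 carries a methyl group and C4 a formyl group. Two new bonds close the ring, C3-C2 and O5-C4. C3-S8 drops to a single bond. C2-C4, drawn triple on the left, stands as the ring double bond on the right. The product is a neutral five-membered ring with the atoms C2, C4, O5, S8 and C3 in that order.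

As a synthetic chemist, I read a quoted barrier the way I read a quoted yield: I want to know what was counted. How high is this barrier in bare electronic energy? Where does that figure go with each correction? How far does it move when the same structures go to another method?

A barrier needs a convention before it means anything. Barriers are counted from the separated molecules; unless something else is named they are given in electronic energy, in the gas phase, at ωB97M-V/def2-TZVP//B3LYP-D3(BJ)/def2-SVP. On that convention, this saddle point has a barrier in electronic energy above the separated molecules at ωB97M-V/def2-TZVP//B3LYP-D3(BJ)/def2-SVP in the gas phase that comes to 18.0 kcal/mol.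

Now one correction at a time. With zero-point energy included, the step has a barrier in electronic energy with zero-point energy above the separated molecules at ωB97M-V/def2-TZVP//B3LYP-D3(BJ)/def2-SVP in the gas phase that comes to 19.4 kcal/mol. Going from electronic energy to electronic energy with zero-point energy at B3LYP-D3(BJ)/def2-SVP in the gas phase raises the barrier, counted from the separated molecules, by 1.4 kcal/mol.

The enthalpy of activation is the heat content of the saddle point minus that of the starting molecules, with vibrational and thermal energy counted in. Enthalpy places the step at a barrier in enthalpy above the separated molecules at ωB97M-V/def2-TZVP//B3LYP-D3(BJ)/def2-SVP in the gas phase that comes to 18.7 kcal/mol. Going from electronic energy to enthalpy at B3LYP-D3(BJ)/def2-SVP in the gas phase moves the barrier, counted from the separated molecules, by 0.7 kcal/mol, which counts as about the same.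

Free energy is the next rung, and the calculation gives a barrier in free energy (harmonic, 1 atm) above the separated molecules at ωB97M-V/def2-TZVP//B3LYP-D3(BJ)/def2-SVP in the gas phase that comes to 33.6 kcal/mol. Going from electronic energy to free energy (harmonic, 1 atm) at B3LYP-D3(BJ)/def2-SVP in the gas phase raises the barrier, counted from the separated molecules, by 15.6 kcal/mol. Treating the low modes another way gives a barrier in free energy (low modes after Grimme, 1 atm) above the separated molecules at ωB97M-V/def2-TZVP//B3LYP-D3(BJ)/def2-SVP in the gas phase that comes to 33.7 kcal/mol. Going from electronic energy to free energy (low modes after Grimme, 1 atm) at B3LYP-D3(BJ)/def2-SVP in the gas phase raises the barrier, counted from the separated molecules, by 15.7 kcal/mol.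

The standard state is the last switch. The harmonic treatment then gives a barrier in free energy (harmonic, 1 M) above the separated molecules at ωB97M-V/def2-TZVP//B3LYP-D3(BJ)/def2-SVP in the gas phase that comes to 31.7 kcal/mol. Going from electronic energy to free energy (harmonic, 1 M) at B3LYP-D3(BJ)/def2-SVP in the gas phase raises the barrier, counted from the separated molecules, by 13.7 kcal/mol. With the low modes treated after Grimme, the step has a barrier in free energy (low modes after Grimme, 1 M) above the separated molecules at ωB97M-V/def2-TZVP//B3LYP-D3(BJ)/def2-SVP in the gas phase that comes to 31.8 kcal/mol. Going from electronic energy to free energy (low modes after Grimme, 1 M) at B3LYP-D3(BJ)/def2-SVP in the gas phase raises the barrier, counted from the separated molecules, by 13.8 kcal/mol.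

Now the structures stay put and only the method changes. Keeping the structures of the saddle point and of the minima on both sides as B3LYP-D3(BJ)/def2-SVP gave them, the barrier in electronic energy above the separated molecules in the gas phase is 8.4 kcal/mol at B3LYP-D3(BJ)/def2-SVP, 7.8 kcal/mol at PBE0-D3(BJ)/def2-SVP, 14.8 kcal/mol at ωB97X-D/6-311+G(d,p), 12.9 kcal/mol at ωB97X-D/def2-SVP and 18.0 kcal/mol at ωB97M-V/def2-TZVP. Three comparisons go back to the level that made the geometries. In electronic energy in the gas phase, the change from B3LYP-D3(BJ)/def2-SVP to PBE0-D3(BJ)/def2-SVP//B3LYP-D3(BJ)/def2-SVP moves the barrier, counted from the separated molecules, by 0.6 kcal/mol, which counts as about the same. Next, in electronic energy in the gas phase, the change from B3LYP-D3(BJ)/def2-SVP to ωB97X-D/def2-SVP//B3LYP-D3(BJ)/def2-SVP raises the barrier, counted from the separated molecules, by 4.5 kcal/mol. Finally, in electronic energy in the gas phase, the change from B3LYP-D3(BJ)/def2-SVP to ωB97X-D/6-311+G(d,p)//B3LYP-D3(BJ)/def2-SVP raises the barrier, counted from the separated molecules, by 6.4 kcal/mol.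

That leaves the ring at the end of the path. The step has a reaction energy in electronic energy between the minima at the two ends of the path at B3LYP-D3(BJ)/def2-SVP in the gas phase that comes to -55.1 kcal/mol. The path shows a reaction energy in electronic energy between the minima at the two ends of the path at ωB97M-V/def2-TZVP//B3LYP-D3(BJ)/def2-SVP in the gas phase that comes to -47.7 kcal/mol.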